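`C=C/[CH:8]=[N+:7](/C)[O-:3].C[C:6](C)=[CH:4]CC#N`

Five atoms make up the ring in which the bonds change: C8, N7 and O3 on one side, C6 and C4 on the other. The reaction as drawn is `C=C/[CH:8]=[N+:7](/C)[O-:3].C[C:6](C)=[CH:4]CC#N>>C=C[C@@H:8]1[N:7](C)[O:3][C@H:4](CC#N)[C:6]1(C)C`. The step drawn here, read from left to right, is a 1,3-dipolar cycloaddition of a nitrone to an alkene.

In the nitrone, C8 carries the vinyl group and N7 a methyl group, with the formal positive charge on N7 and the formal negative charge on O3. In the alkene, C6 carries two methyl groups and C4 the cyanomethyl group. Two bonds form, C8-C6 and O3-C4. C8-N7 drops to a single bond. C6-C4 drops to a single bond. In the product the ring runs C8, N7, O3, C4, C6 and back to C8, and both C8 and C4 are drawn as defined stereocentres. The vinyl group and the cyano group are drawn alike on both sides of the arrow. The transition state here is exo, with the cyanomethyl group as the reference group.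

In this account, energies are given in electronic energy at B3LYP-D3(BJ)/def2-SVP in the gas phase and a barrier is counted from the complex of the two partners, unless something else is named. Further, by bond order is meant the Wiberg bond order in the IAO basis. The atoms to watch are C8 and C6, O3 and C4. 3% of the way along the stretch of the path in which the bonds change, the electronic energy at B3LYP-D3(BJ)/def2-SVP in the gas phase lies 8.3 kcal/mol above the complex of the two partners; C8-C6 measures 2.80 Å (bond order 0.04), O3-C4 measures 2.44 Å (0.06).

The five ring atoms remain the ones of interest: C8, N7, O3, C4 and C6. Where does the transition state lie on the path? 52% of the stretch of the path in which the bonds change lies before the transition state. At the transition state the two forming bonds stand, on average, at 43% of their change in bond order; under 40% counts as early and over 60% as late, so it is central; the per cent of the stretch measures something else, the place on the way.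

How high does the transition state stand? The calculation gives a barrier of 22.2 kcal/mol in electronic energy above the complex of the two partners at B3LYP-D3(BJ)/def2-SVP in the gas phase. Beside it stands a barrier of 24.6 kcal/mol in electronic energy above the complex of the two partners at ωB97M-V/def2-TZVP//B3LYP-D3(BJ)/def2-SVP in the gas phase.

Two new bonds close the ring, one at each end of the dipole. Do C8-C6 and O3-C4 change together, or one after the other? Along the path O3-C4 and C8-C6 change together. At the transition state, O3-C4 and C8-C6 are about equally far along. C8-C6 reaches half of its change at 57% of the stretch of the path in which the bonds change, and O3-C4 reaches half of its change at 57% of that stretch. The path has a single stage.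

The atoms to read again are C8 and C6, O3 and C4. 75% of the way along the stretch of the path in which the bonds change, the electronic energy at B3LYP-D3(BJ)/def2-SVP in the gas phase lies 14.3 kcal/mol above the complex of the two partners; C8-C6 measures 1.93 Å (bond order 0.70), O3-C4 measures 1.76 Å (0.71). The path goes on beyond the point at 75% of that stretch: the energy there is still 29.2 kcal/mol above the minimum at the product end of the path. In the calculation, the step has a -14.9 kcal/mol reaction energy in electronic energy between the minima at the two ends of the path at B3LYP-D3(BJ)/def2-SVP in the gas phase. On the same geometries the more reliable ωB97M-V/def2-TZVP gives this step a reaction energy of -23.9 kcal/mol.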